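Study notes on one forecast, to reread later. What the forecaster could see: the two structures, the bonds that change, the level, the medium and the question asked. What it could not see: any number from the calculation, neither an energy nor a distance.

The drawing comes before everything else: `[CH2:9]=[O+:5][O-:8].CC[C:6](C)=[CH2:7]>>CC[C@@:6]1(C)[CH2:9][O:5][O:8][CH2:7]1`

The step drawn here, read from left to right, is a 1,3-dipolar cycloaddition of a carbonyl oxide to an alkene.

Partner A is `[CH2:9]=[O+:5][O-:8]`, which bears O5, O8 and C9, and partner B is `[CH2:7]=[C:6](C)CC`, which bears C6 and C7.

Reading the drawing. In partner A the chain runs C9, O5, O8, with a formal plus charge on O5 and a formal minus charge on O8. C9 is a methylene end. In partner B the double bond joins C6 and C7. C6 carries a methyl group and an ethyl group, and C7 is a bare methylene end. Two bonds form, C9-C6 and O8-C7. C9-O5 drops to a single bond, and C6-C7 drops to a single bond. The product `CC[C:6]1(C)[CH2:9][O:5][O:8][CH2:7]1` holds a five-membered ring with two neighbouring oxygens. Going round that ring, C6 is tied to C9, C9 to O5, O5 to O8, O8 to C7, and C7 back to C6. Both alkyl groups stay on C6.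

Now the forecaster's line of thought, kept short. The forecaster expected a strongly downhill step. Such a step should reach its transition state early, with the two partners still far apart. Going by the weak oxygen-oxygen bond, the forecaster mistook O8 for the dipole's electrophilic end, which in a carbonyl oxide is the carbon, C9. C7 should be the exposed and nucleophilic end of the alkene. The methyl and ethyl groups on C6 should get in the way of C9. The forecaster thought that C6 could wait comfortably with its developing positive character. The forecaster concluded that O8-C7 would be the shorter of the two forming distances at the transition state, and that C9-C6 would be considerably longer. The forecaster guessed a figure for each distance. The complex of the two partners should already pay back some of the attraction, and the forecaster guessed one figure for the climb from there.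

On to the calculated structures, one distance at a time. The optimised saddle point has a C9-C6 distance of 2.39 Å at the transition state. The forecast of 2.40 Å for C9-C6 is 0.01 Å longer than the calculated value and counts as a hit. The second forming bond stands at an O8-C7 distance of 2.42 Å. On this one, the forecast of 2.05 Å for O8-C7 is 0.37 Å shorter than the calculated value. For scale, the closed ring has a C9-C6 distance of 1.55 Å at the product end of the path and an O8-C7 distance of 1.42 Å.

How far have the new bonds come at the saddle point? Some terms before the numbers: the bond orders are of Wiberg's kind, in the IAO basis and the charges are IAO charges, at B3LYP-D3(BJ)/def2-SVP. The bond order of C9-C6 at the transition state, 0.22, and that of O8-C7, 0.20, are about the same. The two bonds drawn double in the partners stand at a bond order of 1.42 for C9-O5 at the transition state and a bond order of 1.67 for C6-C7. C9-C6 has covered 22% of the way to its product bond order, and O8-C7 has covered 20% of the way to its product bond order. On average the two forming bonds stand at 21% of their change in bond order. At the transition state, C9-C6 and O8-C7 are about equally far along. The path has a single stage. Where the saddle point sits on that path: the blind forecast that the transition state would be early holds: the saddle point is early.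

Energies now, and the convention goes down once: unless something else is named, an energy here is an electronic energy at ωB97X-D/def2-TZVP on geometries from B3LYP-D3(BJ)/def2-SVP in the gas phase, and a barrier is counted from the complex of the two partners. The whole step comes out at a reaction energy of -60.9 kcal/mol in electronic energy between the minima at the two ends of the path at ωB97X-D/def2-TZVP//B3LYP-D3(BJ)/def2-SVP in the gas phase.

Next, what it costs to bend the partners into shape. The electronic distortion energy of partner A at B3LYP-D3(BJ)/def2-SVP in the gas phase, 4.1 kcal/mol, and that of partner B, 3.6 kcal/mol, are about the same. Set against that stands an electronic interaction energy of -11.0 kcal/mol between the two distorted partners at the transition state at B3LYP-D3(BJ)/def2-SVP in the gas phase.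

The frontier orbitals belong in these notes too. Partner A has the HOMO of partner A at -6.7 eV at B3LYP-D3(BJ)/def2-SVP and the LUMO of partner A at -2.6 eV at B3LYP-D3(BJ)/def2-SVP. Partner B has the HOMO of partner B at -6.7 eV at B3LYP-D3(BJ)/def2-SVP and the LUMO of partner B at 0.5 eV at B3LYP-D3(BJ)/def2-SVP. Across the pair, the gap from the HOMO of partner A to the LUMO of partner B at B3LYP-D3(BJ)/def2-SVP, 7.2 eV, is larger than the gap from the HOMO of partner B to the LUMO of partner A at B3LYP-D3(BJ)/def2-SVP, 4.1 eV.

How high is the saddle point? The barrier in electronic energy above the complex of the two partners in the gas phase, always with the saddle point and the minima on both sides as optimised at B3LYP-D3(BJ)/def2-SVP, comes to 3.7 kcal/mol at B3LYP-D3(BJ)/def2-SVP, 3.5 kcal/mol at B3LYP-D3(BJ)/6-31G(d), 4.7 kcal/mol at B3LYP-D3(BJ)/def2-TZVP, 3.0 kcal/mol at PBE0-D3(BJ)/def2-SVP and 6.4 kcal/mol at ωB97X-D/def2-TZVP. The blind forecast of 8.0 kcal/mol for the barrier in electronic energy above the complex of the two partners at ωB97X-D/def2-TZVP//B3LYP-D3(BJ)/def2-SVP in the gas phase lies 1.6 kcal/mol over the calculated value and counts as a hit.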